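`C[C:4](=[CH2:3])[O:9][CH2:1][C:5]#[C:7]C1OCCO1`

I start with the groups. C4 carries a methyl group, a double bond to C3 and the oxygen O9. O9 leads on to the methylene carbon C1. C1 is joined to C5, and C5 is triple-bonded to C7. C7 carries the dioxolane ring, a five-membered ring with two oxygens. Here is the step as drawn: `C[C:4](=[CH2:3])[O:9][CH2:1][C:5]#[C:7]C1OCCO1>>C[C:4]([CH2:3][C:7](C1OCCO1)=[C:5]=[CH2:1])=[O:9]`. As drawn, from left to right, this step is a propargyl Claisen-type [3,3]-sigmatropic rearrangement to an allene.

I read the changes off the drawing. C3-C7 forms. O9-C1 breaks. C4-O9 rises to a double bond. C3-C4 drops to a single bond. C5-C7 drops to a double bond. C1-C5 rises to a double bond. That makes the allene. At the transition state the reacting atoms form a ring of six atoms: C3, C4, O9, C1, C5 and C7.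

How high is the climb? The forecaster pictured one cyclic shift with no intermediate. It reasoned that the barrier would come from stretching the strong carbon-oxygen bond before the new carbon-carbon bond exists. The forecaster thought the methyl group on C4 would help the developing carbonyl and trim the barrier. The dioxolane ring on C7 should roughly cancel that benefit. The forecaster argued that the alkyne must bend toward an allene and that this would add to the barrier.

Now the far end. Swapping the enol ether for a ketone should give a strong driving force. The allene should give some of that back. The forecaster concluded that the step would be downhill by less than the allyl analogue.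

Now I need an energy. The setting, unless another is named: electronic energy, ωB97M-V/def2-TZVP//B3LYP-D3(BJ)/def2-SVP, the gas phase, with a barrier measured from the reactant at its lowest located minimum. I take the saddle point first. The calculation gives a barrier of 29.4 kcal/mol in electronic energy above the reactant at its lowest located minimum at ωB97M-V/def2-TZVP//B3LYP-D3(BJ)/def2-SVP in the gas phase. The blind forecast of 31.0 kcal/mol for the barrier in electronic energy above the reactant at its lowest located minimum at ωB97M-V/def2-TZVP//B3LYP-D3(BJ)/def2-SVP in the gas phase proved 1.6 kcal/mol too high, which counts as a hit.

I keep the same geometries and change the level. The barrier in electronic energy above the reactant at its lowest located minimum in the gas phase, always with the saddle point and the minima on both sides as optimised at B3LYP-D3(BJ)/def2-SVP, comes to 25.0 kcal/mol at B3LYP-D3(BJ)/def2-SVP, 28.5 kcal/mol at M06-2X/6-31G(d), 25.5 kcal/mol at PBE0-D3(BJ)/def2-TZVP, 28.8 kcal/mol at ωB97X-D/6-311+G(d,p) and 29.4 kcal/mol at ωB97M-V/def2-TZVP. I take the shifts one at a time. From B3LYP-D3(BJ)/def2-SVP to M06-2X/6-31G(d)//B3LYP-D3(BJ)/def2-SVP the barrier, counted from the reactant at its lowest located minimum, rises by 3.5 kcal/mol; both barriers are in electronic energy in the gas phase. Next, from B3LYP-D3(BJ)/def2-SVP to PBE0-D3(BJ)/def2-TZVP//B3LYP-D3(BJ)/def2-SVP the barrier, counted from the reactant at its lowest located minimum, moves by 0.5 kcal/mol: the two values count as about the same; both barriers are in electronic energy in the gas phase. Then, from B3LYP-D3(BJ)/def2-SVP to ωB97X-D/6-311+G(d,p)//B3LYP-D3(BJ)/def2-SVP the barrier, counted from the reactant at its lowest located minimum, rises by 3.8 kcal/mol; both barriers are in electronic energy in the gas phase.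

Now I go to where the step leads. The path closes with a reaction energy of -27.8 kcal/mol in electronic energy between the minima at the two ends of the path at ωB97M-V/def2-TZVP//B3LYP-D3(BJ)/def2-SVP in the gas phase. Beside it stands a reaction energy of -28.8 kcal/mol in electronic energy between the minima at the two ends of the path at B3LYP-D3(BJ)/def2-SVP in the gas phase. The step also has a reaction energy of -28.4 kcal/mol in electronic energy between the reactant and the product, each at its lowest located minimum at ωB97M-V/def2-TZVP//B3LYP-D3(BJ)/def2-SVP in the gas phase. The blind forecast of -14.0 kcal/mol for the reaction energy in electronic energy between the reactant and the product, each at its lowest located minimum at ωB97M-V/def2-TZVP//B3LYP-D3(BJ)/def2-SVP in the gas phase proved 14.4 kcal/mol too high.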